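Question: for the step `N#[C:3][O:4][CH2:7][OH:8]>>[O:4]=[CH2:7].N#[C:3][OH:8]`, how high is the barrier, how long are the changing bonds at the saddle point, and where between the two sides does the saddle point stand?

The forecaster pictured the hydroxyl oxygen O8 reaching round to the cyano carbon C3, which it thought easy to attack. It reasoned that the cyano group would be handed over from one oxygen to the other while the remaining carbon-oxygen unit collapsed to the carbonyl product. To the forecaster the transition state would be a tight ring of four atoms in which two single bonds are partly broken at once, so it expected a demanding climb. It reasoned that the cyano group would ease the attack on C3, and that this would keep the climb under that of a plain thermal four-centre exchange. The forecaster judged the overall change to be close to thermoneutral, so it expected a central transition state. It thought that addition to the cyano carbon would be the easier motion, so the forming bond should be somewhat shorter than the breaking C7-O8 bond, and it expected both to be stretched beyond normal single bonds.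

Now the structures as drawn. In the reactant `N#[C:3][O:4][CH2:7][OH:8]` the carbon C3 is bonded to O4, O4 to C7, and C7 to O8, which bears a hydrogen. The products are `[O:4]=[CH2:7]` and `N#[C:3][OH:8]`. Between the two pictures O8-C3 forms, O4-C3 breaks and C7-O8 breaks, and C7-O4 rises to a double bond. The four reacting atoms C3, O4, C7 and O8 make up a ring of four at the saddle point, and the hydrogen stays on O8 on both sides.

For the geometry of that ring the calculation gives O8-C3 at 1.49 Å and O4-C3 at 1.64 Å and C7-O8 at 1.72 Å at the transition state. On what the next numbers mean: bond orders are Wiberg bond orders in the IAO basis and charges are IAO charges, at B3LYP-D3(BJ)/def2-SVP on the data set's geometries. The calculation gives an O8-C3 bond order of 0.76 at the transition state, and beside it a C7-O4 bond order of 1.23. For the two breaking bonds, the bond order of O4-C3 at the transition state, 0.57, and that of C7-O8, 0.57, are about the same. On how far each changing bond has come: O8-C3 stands at 64% of its change in bond order at the transition state, O4-C3 stands at 52% of its change in bond order, and C7-O8 stands at 48% of its change in bond order. Over the ring, on average the three forming and breaking bonds stand at 54% of their change in bond order.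

The remaining question is one of energy, and here energies are given in electronic energy at B3LYP-D3/TZVP in the gas phase, unless something else is named, and a barrier is counted from the reactant as the data set optimised it on its own. Bond orders and charges are ours, at B3LYP-D3(BJ)/def2-SVP on the geometries of the RGD1 data set; the energies are that set's own, at B3LYP-D3/TZVP; the set assigned the saddle point to this reaction with a trained classifier, and it reports no path followed from it at a DFT level. The calculation gives a barrier of 69.3 kcal/mol in electronic energy at B3LYP-D3/TZVP in the gas phase (above the reactant as the data set optimised it on its own). Between the two sides it gives a 14.8 kcal/mol reaction energy in electronic energy at B3LYP-D3/TZVP in the gas phase (between the molecules of the two sides, each as the data set optimised it on its own). At this level, with the products taken separately, the calculation puts the step further uphill than the forecaster's guess of close to thermoneutral. For the back reaction it gives a reverse barrier in electronic energy at B3LYP-D3/TZVP in the gas phase (above the separate products, each as the data set optimised it on its own) that comes to 54.6 kcal/mol.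

The verdicts come item by item. On the position of the saddle point: the blind forecast that the transition state would be central holds: this is a central transition state. On the forming bond: the blind forecast of 1.85 Å for O8-C3 at the transition state is 0.36 Å longer than the calculated value. On the breaking bond at the methylene carbon: the forecast of 1.98 Å for C7-O8 is 0.26 Å longer than the calculated value. On the barrier: the blind forecast of 36.0 kcal/mol for the barrier in electronic energy at B3LYP-D3/TZVP in the gas phase (above the reactant as the data set optimised it on its own) lies 33.3 kcal/mol under the calculated value.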